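The bonds at stake in `FC(F)(F)c1cccc([C:9](=[O:8])[CH2:2][SiH3:3])c1>>FC(F)(F)c1cccc([C:9]([O:8][SiH3:3])=[CH2:2])c1` are Si3-O8, which forms, and Si3-C2, which breaks. The step drawn here, read from left to right, is a 1,3-shift of a silyl group from carbon to oxygen. The silyl group starts on the methylene carbon C2 and ends on the oxygen O8. Read from the drawings, C9-O8 drops to a single bond and C2-C9 rises to a double bond. C9 carries the ring with the trifluoromethyl group on both sides of the arrow.

A careful reader asks first where the structures come from, since every figure below rests on them. The saddle point and the minima on both sides were optimised at B3LYP-D3(BJ)/def2-SVP, and each other level named here is a single point on those geometries. That leaves open questions. What does the passage cost at the geometry's own level? What do the other levels report for the same saddle point? How far apart do the figures stand? And what is the energy of the product, measured from the reactant?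

The level is B3LYP-D3(BJ)/def2-SVP in the gas phase, the energies are given in electronic energy and a barrier is counted from the reactant at its lowest located minimum, unless something else is named. For the silyl group to pass from C2 to O8, the calculation gives a barrier of 31.0 kcal/mol at B3LYP-D3(BJ)/def2-SVP in the gas phase, in electronic energy, above the reactant at its lowest located minimum. The first single point, with its different basis set, brings a barrier of 30.1 kcal/mol at B3LYP-D3(BJ)/6-31G(d)//B3LYP-D3(BJ)/def2-SVP in the gas phase, in electronic energy, above the reactant at its lowest located minimum. The second single point, with a different functional and basis set, brings a barrier of 30.3 kcal/mol at ωB97X-D/def2-TZVP//B3LYP-D3(BJ)/def2-SVP in the gas phase, in electronic energy, above the reactant at its lowest located minimum.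

Now the two ends of the step. At the geometry's own level, the silyl ether product stands at a reaction energy of -4.8 kcal/mol at B3LYP-D3(BJ)/def2-SVP in the gas phase, in electronic energy, between the reactant and the product, each at its lowest located minimum. The first single point has a reaction energy of -3.3 kcal/mol at B3LYP-D3(BJ)/6-31G(d)//B3LYP-D3(BJ)/def2-SVP in the gas phase, in electronic energy, between the reactant and the product, each at its lowest located minimum. The second has a reaction energy of -4.9 kcal/mol at ωB97X-D/def2-TZVP//B3LYP-D3(BJ)/def2-SVP in the gas phase, in electronic energy, between the reactant and the product, each at its lowest located minimum.

How far does each single point stand from the barrier it is checked against? With B3LYP-D3(BJ)/def2-SVP as the reference, B3LYP-D3(BJ)/6-31G(d)//B3LYP-D3(BJ)/def2-SVP moves the barrier, counted from the reactant at its lowest located minimum, by no more than 0.9 kcal/mol, in electronic energy in the gas phase: the two values count as about the same. The second single point needs the same check. With B3LYP-D3(BJ)/def2-SVP as the reference, ωB97X-D/def2-TZVP//B3LYP-D3(BJ)/def2-SVP moves the barrier, counted from the reactant at its lowest located minimum, by no more than 0.7 kcal/mol, in electronic energy in the gas phase: the two values count as about the same.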